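`C[Si](C)(C)[N:1]=[N+:3]=[N-:4].C/[CH:6]=[CH:7]\CC#N`

N1 of the azide carries the trimethylsilyl group, N3 is the central nitrogen and N4 is the bare terminal one. On the alkene, C6 carries a methyl group and C7 a cyanomethyl group, cis across the double bond, and the cyano group sits one methylene away from C7. Written out, the step is `C[Si](C)(C)[N:1]=[N+:3]=[N-:4].C/[CH:6]=[CH:7]\CC#N>>C[Si](C)(C)[N:1]1[N:3]=[N:4][C@H:7](CC#N)[C@@H:6]1C`.

As drawn, from left to right, this step is a 1,3-dipolar cycloaddition of an azide to an alkene.

The new bonds are N1-C6 and N4-C7. C6-C7 drops to a single bond, and so does N1-N3. The product is a five-membered ring of N1, N3, N4, C7 and C6, with the silyl group on N1, the methyl group on C6 and the cyanomethyl group on C7.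

What do the structures alone suggest? The forecaster reasoned that a methylene cut the cyano group off from the double bond, and that the silyl group would do little to activate the azide. The forecaster thought that the two cis groups would hinder both forming bonds. The forecaster concluded that the addition would be slow. The forecaster expected the reaction to release energy, since two new sigma bonds should replace a pi bond and part of the azide's cumulated pi system. The forecaster reasoned that the energy stored in the nitrogen-nitrogen linkage would moderate that gain.

Now the height of the climb. The level is ωB97M-V/def2-TZVP//B3LYP-D3(BJ)/def2-SVP in the gas phase, the energies are given in electronic energy and a barrier is counted from the separated molecules, unless something else is named. The saddle point stands at a 21.6 kcal/mol barrier above the separated molecules, in electronic energy at ωB97M-V/def2-TZVP//B3LYP-D3(BJ)/def2-SVP in the gas phase. The blind forecast of 24.0 kcal/mol for the barrier in electronic energy above the separated molecules at ωB97M-V/def2-TZVP//B3LYP-D3(BJ)/def2-SVP in the gas phase came out 2.4 kcal/mol too high.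

From where is the climb counted? The calculation also puts the saddle point at a 28.3 kcal/mol barrier above the complex of the two partners, in electronic energy at ωB97M-V/def2-TZVP//B3LYP-D3(BJ)/def2-SVP in the gas phase. Counted from the complex of the two partners the barrier in electronic energy at B3LYP-D3(BJ)/def2-SVP in the gas phase is 9.4 kcal/mol higher than counted from the separated molecules. The depth of the complex is no sharp number here: in a double-zeta basis close partners borrow each other's basis functions, and that lowers both the complex and the transition state by a few kcal/mol against the separated molecules.

Next comes the method, with the geometries kept fixed. Side by side, the barrier in electronic energy above the separated molecules in the gas phase, always with the saddle point and the minima on both sides as optimised at B3LYP-D3(BJ)/def2-SVP, comes to 14.9 kcal/mol at B3LYP-D3(BJ)/def2-SVP, 17.8 kcal/mol at M06-2X/6-31G(d), 15.2 kcal/mol at PBE0-D3(BJ)/def2-SVP, 19.2 kcal/mol at ωB97X-D/def2-SVP and 21.6 kcal/mol at ωB97M-V/def2-TZVP. Worth noting each method against the geometry's own level, one at a time. To begin, in electronic energy in the gas phase, the change from B3LYP-D3(BJ)/def2-SVP to M06-2X/6-31G(d)//B3LYP-D3(BJ)/def2-SVP raises the barrier, counted from the separated molecules, by 2.9 kcal/mol. Next, in electronic energy in the gas phase, the change from B3LYP-D3(BJ)/def2-SVP to ωB97X-D/def2-SVP//B3LYP-D3(BJ)/def2-SVP raises the barrier, counted from the separated molecules, by 4.3 kcal/mol. Finally, in electronic energy in the gas phase, the change from B3LYP-D3(BJ)/def2-SVP to PBE0-D3(BJ)/def2-SVP//B3LYP-D3(BJ)/def2-SVP moves the barrier, counted from the separated molecules, by 0.3 kcal/mol: the two values count as about the same.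

Last, where the step leads. The step ends with a -26.4 kcal/mol reaction energy between the separate, relaxed molecules of the two sides, in electronic energy at ωB97M-V/def2-TZVP//B3LYP-D3(BJ)/def2-SVP in the gas phase. The blind forecast of -25.0 kcal/mol for the reaction energy in electronic energy between the separate, relaxed molecules of the two sides at ωB97M-V/def2-TZVP//B3LYP-D3(BJ)/def2-SVP in the gas phase came out 1.4 kcal/mol too high, which counts as a hit. The path shows a -18.3 kcal/mol reaction energy between the minima at the two ends of the path, in electronic energy at ωB97M-V/def2-TZVP//B3LYP-D3(BJ)/def2-SVP in the gas phase. It also carries a -13.4 kcal/mol reaction energy between the minima at the two ends of the path, in electronic energy at B3LYP-D3(BJ)/def2-SVP in the gas phase.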